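Question: for the ring-forming step `Br[c:9]1o[cH:1][cH:6][cH:7]1.O=C[C:8](F)=[CH2:2]>>O=C[C@@:8]1(F)[C@:9]2(Br)O[C@@H:1]([CH:6]=[CH:7]2)[CH2:2]1`, how high is the barrier, how long are the two new bonds at the saddle point, and where on the way does that saddle point lie?

The forecaster could see the drawn structures, the list of bonds that change, the endo and s-cis shape of the approach, and the level and the medium. It could see no energy, no length and no bond order. To name the molecules, partner A is `Br[c:9]1[cH:7][cH:6][cH:1]o1`, which bears C1, C6, C7 and C9, and partner B is `[CH2:2]=[C:8](F)C=O`, which bears C2 and C8. As drawn, C9 carries the bromine atom and C1 carries a hydrogen atom. C8 carries the fluorine atom and the aldehyde group, and C2 is a methylene end. C9-C8 forms and C1-C2 forms, and the reacting atoms make a ring of six atoms at the transition state.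

The forecaster reasoned that partner A would give up the stabilisation of its cyclic conjugation and that this should be the main cost of the climb. It reasoned that C2 would be the electron-poor end of partner B and that C1 should be the nucleophilic and open end of partner A. That bond was expected to be the one further along. The forecaster thought that C9 and C8 would repel each other on approach, since both carry substituents. It thought that C8 should be poor at taking up a bond at the start, so that C9-C8 would stay long. The forecaster argued that one long forming bond and a ring only partly puckered should mean a transition state like the reactants. For the barrier, the forecaster expected a middling value, which it thought would be pushed up by the repulsion at C9-C8 and by the pull of fluorine on C8.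

Now the geometry of the saddle point. The optimised structure has C9-C8 at 2.58 Å at the transition state. The forecast of 2.55 Å for C9-C8 was 0.03 Å too short, which counts as a hit. The other new bond appears in the same structure, with C1-C2 at 1.86 Å. On this second length, the forecast of 2.15 Å for C1-C2 was 0.29 Å too long. For reference, the adduct shows C9-C8 at 1.59 Å at the product end of the path and C1-C2 at 1.57 Å.

The next question is how far each bond has come, and for that a convention is needed: by bond order is meant the Wiberg bond order in the IAO basis, by charge the IAO charge, at B3LYP-D3(BJ)/def2-SVP. In these terms, C9-C8 has made 20% of its change in bond order at the transition state, and C1-C2 has made 61% of its change in bond order. The calculation adds that on average the two forming bonds stand at 41% of their change in bond order. As to where the saddle point lies, the blind forecast that the transition state would be early does not hold: the saddle point is central.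

Electrons move between the partners as well: partner A has given up 0.20 e of charge at the transition state.

What remains is the height of the climb. The convention for the energies is this: barriers are counted from the separated molecules; unless something else is named they are given in electronic energy, in the gas phase, at ωB97M-V/def2-TZVP//B3LYP-D3(BJ)/def2-SVP. The geometry level itself yields a 13.1 kcal/mol barrier in electronic energy above the separated molecules at B3LYP-D3(BJ)/def2-SVP in the gas phase. It splits this climb into parts, beginning with 17.7 kcal/mol of electronic energy to distort partner A into its transition-state shape at B3LYP-D3(BJ)/def2-SVP in the gas phase. Then comes 13.7 kcal/mol of electronic energy to distort partner B into its transition-state shape at B3LYP-D3(BJ)/def2-SVP in the gas phase. Against these two costs stands an electronic interaction energy of -18.2 kcal/mol between the two distorted partners at the transition state at B3LYP-D3(BJ)/def2-SVP in the gas phase. For the whole step the calculation finds a reaction energy of -15.7 kcal/mol in electronic energy between the separate, relaxed molecules of the two sides at ωB97M-V/def2-TZVP//B3LYP-D3(BJ)/def2-SVP in the gas phase. The answer to the first part of the question is a 19.2 kcal/mol barrier in electronic energy above the separated molecules at ωB97M-V/def2-TZVP//B3LYP-D3(BJ)/def2-SVP in the gas phase. The blind forecast of 19.5 kcal/mol for the barrier in electronic energy above the separated molecules at ωB97M-V/def2-TZVP//B3LYP-D3(BJ)/def2-SVP in the gas phase was 0.3 kcal/mol too high, which counts as a hit.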